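A: How high is the barrier in these amides, and what has to move to get over it?

B: Start with the drawings. Here is `C1CC[C@@H](Nc2nc(-c3c4ccccc4[nH]c3)c(cn2)Cl)CN1C(c1nc[c:7]([NH:2][C:4](=[O:1])[CH:6]=[CH2:3])cc1)=O`, case A, and here is `[C:9](=[O:10])([CH2:12][CH:11](C)C)[NH:14][c:13]1nc(c2c(n(cn2)C(C)C)n1)NCc1ccc(Cl)cc1`, case B.

A: What do they have in common?

B: The step, each time, is a rotation around the bond from carbon to nitrogen of an N-aryl amide.

A: Where do the figures come from?

B: OrbMol v2 (a neural network potential) gave both geometries and energies.

A: Then read me the atoms around each axis.

B: In case A, N2 carries H2, the carbonyl carbon C4 and C7, a carbon of a pyridine ring with ring carbons on either side of it. C4 holds O1 and a vinyl group, with C6 attached to C4 and doubly bonded to C3. In case B, N14 carries H14, the carbonyl carbon C9 and C13, a carbon of the purine framework standing between two ring nitrogens. C9 holds O10 and C12, a methylene group, and C12 leads to C11, which bears two methyl groups. Each nitrogen therefore has the same set of neighbours: a hydrogen, a ring carbon and a carbonyl carbon. The differences here are the ring nitrogens flanking C13 and the vinyl group in place of a saturated chain.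

A: And farther out? I see a piperidine ring, an indole and a chlorinated pyrimidine in case A, and a chlorobenzylamino group and an isopropyl group on the purine in case B.

B: These molecules differ in more than the groups beside the axis.

A: How are the energies counted?

B: Counting starts at the starting minimum, with gas-phase electronic energy. The computation returns a saddle point 16.2 kcal/mol above the start for case A and a saddle point 10.8 kcal/mol above the start for case B.

A single starting conformer stands behind each barrier.

A: Where do the second minima lie?

B: The second minimum of case A sits 3.2 kcal/mol above the first, leaving 13.0 kcal/mol for the reverse step of case A. The second minimum of case B sits 1.5 kcal/mol above the first, with a return barrier of case B of 9.3 kcal/mol.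

A: Take case A first. Which atom faces the oxygen?

B: The side of O1 of case A is held by C7 at the start and by H2 at the end. The torsion O1-C4-N2-H2 of case A goes from about 180° at the start to 68° at the saddle point and to about 5° at the end. At the saddle point the torsion O1-C4-N2-C7 of case A comes to -63°; it is about 0° at the start and about -165° at the end. At the saddle point both groups on N2 of case A lean toward O1, one on each face of the carbonyl plane.

A: What happens along the axis and at the nitrogen?

B: C4-N2 of case A goes from 1.37 Å at the start to 1.45 Å at the transition state and to 1.38 Å at the end. The total of the bond angles around N2 of case A goes from 360° at the start to about 340° at the saddle and to 360° at the end. C4-O1 of case A reads 1.20 Å in the transition structure, against 1.21 Å at the start and 1.21 Å at the end.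

A: Do the outer groups stay put?

B: The twist about C6-C4 (zero when flat) of case A is about 0° at the start, about 0° at the transition state and about 15° at the end. The group joined through N2-C7 of case A turns as well.

A: Now case B. Which atom faces the oxygen there?

B: H14 and C13 of case B trade places: H14 is on the side of O10 at the start, C13 at the end. The torsion O10-C9-N14-H14 of case B moves from about 5° through 84° in the transition state to about 175°. The torsion angle O10-C9-N14-C13 of case B reads -58° at the transition state, against about -175° at the start and about 0° at the end. At the transition state both groups on N14 of case B lean toward O10, one on each face of the carbonyl plane.

A: And the bonds around the carbonyl carbon?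

B: C9-N14 of case B reads 1.45 Å in the transition structure, against 1.39 Å at the start and 1.38 Å at the end. C9-O10 of case B is 1.22 Å at the start, 1.20 Å at the saddle point and 1.21 Å at the end. C9-C12 of case B reads 1.50 Å in the transition state, against 1.51 Å at the start and 1.52 Å at the end. At the start the total of the bond angles around N14 of case B is 360°, at the transition state about 350°, at the end 360°.

A: Does the chain on C9 take part?

B: C12-C9 of case B turns as well on the way. The dihedral angle C11-C12-C9-O10 of case B goes from about 50° at the start to 9° at the saddle point and to about 20° at the end.

A: What trained the calculation?

B: The potential was trained to match ωB97M-V with def2-TZVPD.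

A: Is the path you described the only one?

B: Each molecule has one located saddle point here, and others may exist.

A: Set the two barriers side by side for me.

B: From case B to case A the barrier goes up by 5.4 kcal/mol.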